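I write the step down before anything else: `COC(=O)[CH:8]=[N+:9]=[N-:5].COC(=O)C[C:1](C)=[CH2:2]>>COC(=O)C[C@:1]1(C)[N:5]=[N:9][C@H:8](C(=O)OC)[CH2:2]1`.

The forecaster reasoned that the alkene would offer no electronic pull. It thought the ester on that side stood one saturated carbon away and could not conjugate. That missing activation should show in the height of the barrier. The forecaster judged C8 to be the nucleophilic end of the dipole and N5 the electrophilic end. It reasoned that C8 would go to the unsubstituted terminus C2, the more accessible carbon. It thought that pairing should leave positive character on the substituted C1, a mistaken inference, since a nucleophile attacking C2 would leave negative character there. N5 would then have to close onto C1, the quaternary centre to be. The forecaster expected that nitrogen-carbon contact to trail the carbon-carbon contact and to stay the longer of the two at the saddle point. The forecaster pictured a central transition state because both new bonds would still be distant from their final lengths while the pi systems would be only partly disrupted.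

Now I name the players. As drawn, from left to right, this step is a 1,3-dipolar cycloaddition of a diazo compound to an alkene. Partner A is `COC(=O)[CH:8]=[N+:9]=[N-:5]`, which bears N5, C8 and N9, and partner B is `[CH2:2]=[C:1](C)CC(=O)OC`, which bears C1 and C2. C8 carries the ester group. N5 is the terminal nitrogen. C1 carries the methyl group and the ester-bearing methylene, and C2 is the bare methylene end. Two bonds form: C8-C2 and N5-C1. The drawn product has a five-membered ring with a nitrogen-nitrogen double bond in it.

I commit to that and go to the geometry. The path runs in one stage. The transition state is s-cis: the carbonyl group on C8 has its oxygen on the same side of its bond to C8 as the double bond C8-N9. The optimised structure has C8-C2 at 2.21 Å at the transition state. The forecast of 2.20 Å for C8-C2 proved 0.01 Å too short, which counts as a hit. For the other contact it has N5-C1 at 2.26 Å. The forecast of 2.60 Å for N5-C1 proved 0.34 Å too long. For scale I take C8-C2 at 1.54 Å at the product end of the path and N5-C1 at 1.50 Å.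

How far have the bonds come? I fix the terms: by bond order is meant the Wiberg bond order in the IAO basis, by charge the IAO charge, at B3LYP-D3(BJ)/def2-SVP. The forming bonds show C8-C2 with a bond order of 0.36 at the transition state and N5-C1 with a bond order of 0.30. The old framework gives C8-N9 with a bond order of 1.22, C2-C1 with a bond order of 1.54 and N9-N5 with a bond order of 2.29. C8-C2 stands at 36% of its change in bond order, and N5-C1 stands at 31% of its change in bond order. On average the two forming bonds stand at 34% of their change in bond order. The blind forecast that the transition state would be central does not hold: this is an early transition state.

That closes the geometry. I move on to the energy, with one convention: unless something else is named, barriers are counted from the complex of the two partners and given in electronic energy, in the gas phase, at B3LYP-D3(BJ)/def2-TZVP//B3LYP-D3(BJ)/def2-SVP. The orbitals come next. The gap from the HOMO of partner B to the LUMO of partner A at B3LYP-D3(BJ)/def2-SVP, 4.9 eV, is smaller than the gap from the HOMO of partner A to the LUMO of partner B at B3LYP-D3(BJ)/def2-SVP, 7.0 eV. The bill opens with 25.0 kcal/mol of electronic energy to distort partner A into its transition-state shape at B3LYP-D3(BJ)/def2-SVP in the gas phase. Then comes 9.5 kcal/mol of electronic energy to distort partner B into its transition-state shape at B3LYP-D3(BJ)/def2-SVP in the gas phase. Against these stands an electronic interaction energy of -22.8 kcal/mol between the two distorted partners at the transition state at B3LYP-D3(BJ)/def2-SVP in the gas phase. Between the two ends of the step lies a reaction energy of -18.0 kcal/mol in electronic energy between the minima at the two ends of the path at B3LYP-D3(BJ)/def2-TZVP//B3LYP-D3(BJ)/def2-SVP in the gas phase. The step also has a barrier that comes to 11.6 kcal/mol in electronic energy above the separated molecules at B3LYP-D3(BJ)/def2-SVP in the gas phase. One height remains, and the calculation arrives at a barrier that comes to 22.4 kcal/mol in electronic energy above the complex of the two partners at B3LYP-D3(BJ)/def2-TZVP//B3LYP-D3(BJ)/def2-SVP in the gas phase. The blind forecast of 20.0 kcal/mol for the barrier in electronic energy above the complex of the two partners at B3LYP-D3(BJ)/def2-TZVP//B3LYP-D3(BJ)/def2-SVP in the gas phase proved 2.4 kcal/mol too low. With the geometries unchanged, a better level, ωB97M-V/def2-TZVP, gives this step a barrier of 24.0 kcal/mol above the complex of the two partners and a reaction energy of -28.8 kcal/mol.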